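Which bonds have to be made and broken to get from one side to the other in `[CH:9]#[N+:7][CH2-:5].FC(F)[C:2](C1CC1)=[O:8]>>FC(F)[C@@:2]1(C2CC2)[CH:9]=[N:7][CH2:5][O:8]1`?

Two bonds have to be made, C9-C2 and C5-O8, and what gives way is the double bond between C2 and O8: C2-O8 drops to a single bond.

As drawn, from left to right, this step is a 1,3-dipolar cycloaddition of a nitrile ylide to a carbonyl group.

Take the reactants one at a time. The nitrile ylide `[CH:9]#[N+:7][CH2-:5]` is a chain of three heavy atoms. C9, at one end, bears one hydrogen and is joined by a triple bond to N7, the middle atom, which has a formal plus charge. C5, at the other end, is a methylene carbon with a formal minus charge. The other reactant, `[O:8]=[C:2](C(F)F)C1CC1`, is a ketone: its carbonyl carbon C2 is double-bonded to O8 and carries a difluoromethyl group and a cyclopropyl group.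

The product `FC(F)[C@@:2]1(C2CC2)[CH:9]=[N:7][CH2:5][O:8]1` is one molecule with a five-membered ring made up of C2, C9, N7, C5 and O8. The triple bond of the ylide is a double bond on this side, and the drawing shows no formal charge on N7 or C5. C2 is a stereocentre in the product, and the drawing gives it one configuration.

Both reaction energies are differences between the separate, relaxed molecules of the two sides, product side less reactant side; the class is one in which two molecules become one; the geometries, the harmonic frequencies and the energies all come from one level, B3LYP-D3(BJ)/def2-SVP in the gas phase. This step's reaction energy is -55.2 kcal/mol in electronic energy and -49.3 kcal/mol with zero-point energy: a correction of +5.9 kcal/mol. Every vibration keeps some energy even at absolute zero, its zero-point energy; where two molecules join, part of their translation and rotation turns into new vibrations, which add to the product side's zero-point energy. Class aside, over 22,029 computed steps in which two molecules become one, none larger than 28 non-hydrogen atoms, the corrections centre on a median of +4.5 kcal/mol, with four in five between +3.4 kcal/mol and +5.6 kcal/mol; without a class to go by, the estimate is the electronic reaction energy plus 4.5 kcal/mol, give or take 1.1 kcal/mol. That margin comes from the classes counted, most of them cycloadditions, and holds less often outside them. +6.0 kcal/mol is the median correction of 51 counted steps of this one class; four in five of them lie from +5.6 kcal/mol to +6.6 kcal/mol; this step lies inside that range. The finer rule puts the reaction energy with zero-point energy of a further step of the class at its electronic reaction energy plus 6.0 kcal/mol, margin 0.6 kcal/mol (how far that range reaches from its median); a margin here is on the correction alone, not on the reaction energy's own accuracy. For this step the coarser estimate is -50.7 kcal/mol, the computed value -49.3 kcal/mol: 1.4 kcal/mol away, outside the coarser rule's margin of 1.1 kcal/mol. Worked with the class's median, -55.2 kcal/mol plus 6.0 kcal/mol comes to -49.2 kcal/mol, 0.1 kcal/mol from the computed -49.3 kcal/mol, inside the class's margin of 0.6 kcal/mol; the nearer estimate is the class's.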